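`O=C1CC[N+:5](=[CH2:8])[N-:9]1.N#CC[C:3]#[CH:4]>>N#CC[C:3]1=[CH:4][N:9]2C(=O)CC[N:5]2[CH2:8]1`

`O=C1CC[N+:5](=[CH2:8])[N-:9]1.COC(=O)C[C:3]#[CH:4]>>COC(=O)C[C:3]1=[CH:4][N:9]2C(=O)CC[N:5]2[CH2:8]1`

As drawn, from left to right, either reaction is a 1,3-dipolar cycloaddition of an azomethine imine to an alkyne.

What stays the same in the cyanomethyl member and the (methoxycarbonyl)methyl member is the azomethine imine, `[CH2:8]=[N+:5]1CCC(=O)[N-:9]1`: a five-membered ring made of a carbonyl carbon, two methylene carbons, N5 and N9. N5 carries the positive charge and a double bond out of the ring to the methylene carbon C8. N9 carries the negative charge and is bonded to the carbonyl carbon. The alkyne is terminal in both reactions: C4 bears a hydrogen and C3 bears the side chain. Two bonds form, C8-C3 and N9-C4. Nothing breaks outright: C8-N5 drops to a single bond, and C3-C4 goes from a triple bond to a double bond.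

The one change is the group on C3, an atom that gains a bond. The cyanomethyl member has a methylene carrying a cyano group there, `[CH:4]#[C:3]CC#N`, and the (methoxycarbonyl)methyl member has a methylene carrying a methyl ester, `[CH:4]#[C:3]CC(=O)OC`. That methylene is attached directly to C3, and the cyano or ester group sits on the methylene. Each product, `N#CC[C:3]1=[CH:4][N:9]2C(=O)CC[N:5]2[CH2:8]1` and `COC(=O)C[C:3]1=[CH:4][N:9]2C(=O)CC[N:5]2[CH2:8]1`, has two five-membered rings sharing the nitrogen-nitrogen bond: the original ring with its carbonyl, and a new ring of C3, C4, N9, N5 and C8. The side chain stays on C3, now an alkene carbon.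

A barrier means, for both members, the height above the separated molecules; the geometries come from B3LYP-D3(BJ)/def2-SVP for both levels; at 1.0 kcal/mol or less a gap counts as too close to call; the numbers compared are electronic energies in the gas phase.

At B3LYP-D3(BJ)/def2-SVP one finds a barrier of 3.9 kcal/mol for the cyanomethyl member and of 2.7 kcal/mol for the (methoxycarbonyl)methyl member; between the two lies a gap of 1.2 kcal/mol, the (methoxycarbonyl)methyl member being the lower.

At B3LYP-D3(BJ)/def2-TZVP the barrier is 8.1 kcal/mol for the cyanomethyl member and 7.8 kcal/mol for the (methoxycarbonyl)methyl member; the gap, 0.3 kcal/mol, is too close to call.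

Going from B3LYP-D3(BJ)/def2-SVP to B3LYP-D3(BJ)/def2-TZVP, the barrier of the cyanomethyl member moves by +4.2 kcal/mol, that of the (methoxycarbonyl)methyl member by +5.1 kcal/mol; the gap, the (methoxycarbonyl)methyl member's barrier less the cyanomethyl member's, goes from -1.2 kcal/mol to -0.3 kcal/mol: a move of 0.9 kcal/mol.

With 99 pairs of 121 reactions of this class counted, a barrier's move has a median size of 3.6 kcal/mol, a gap's move one of 0.2 kcal/mol, and eight of ten gaps move by no more than 0.7 kcal/mol; of the 71 pairs whose gap is called at B3LYP-D3(BJ)/def2-SVP, the order at B3LYP-D3(BJ)/def2-TZVP is the same in 65, the reverse in 1 and too close to call in 5; this pair is among those counted.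

When a further pair of the class is taken up, carry the gap over from B3LYP-D3(BJ)/def2-SVP to B3LYP-D3(BJ)/def2-TZVP unchanged and allow 0.7 kcal/mol, which covers eight cases of ten; the barriers themselves move at least twice as far: 3.6 kcal/mol in the median against 0.2 kcal/mol; what is counted is what the change of level does to a pair's gap, not the error of either level.

With 0.9 kcal/mol, the move of this pair's gap lies beyond the allowance of 0.7 kcal/mol; the (methoxycarbonyl)methyl member has the lower barrier at B3LYP-D3(BJ)/def2-SVP; at B3LYP-D3(BJ)/def2-TZVP the two are too close to call.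

How often such an estimate holds was counted on some computed cases of the class; for further cases it may hold less often.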